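Question: what does "the barrier" of the cycloaddition `Br[c:9]1o[cH:7][cH:6][cH:5]1.COC(=O)[C:4](Br)=[CH2:8]>>COC(=O)[C@:4]1(Br)[C@@H:7]2O[C@@:9](Br)([CH:5]=[CH:6]2)[CH2:8]1` mean, given that one saddle point can be quoted with several numbers?

Answer. Start with the groups on the reacting atoms. In `Br[c:9]1o[cH:7][cH:6][cH:5]1` the ring oxygen lies between C9 and C7; C9 carries a bromine and C7 a hydrogen, while C5 and C6 are the two inner ring carbons. In `COC(=O)[C:4](Br)=[CH2:8]` C4 carries both a bromine and the methyl ester group, and C8 is a plain methylene end. The product `COC(=O)[C@:4]1(Br)[C@@H:7]2O[C@@:9](Br)([CH:5]=[CH:6]2)[CH2:8]1` shows what has to happen. C9-C8 forms and C7-C4 forms. C9-C5 drops to a single bond, C6-C7 drops to a single bond, and C8-C4 drops to a single bond. C5-C6 rises to a double bond. At the transition state the reacting atoms form a ring of six atoms, and the approach treated is the exo one. The oxygen ends up as a bridge between C7 and C9.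

Three things are open. How high is the saddle point? From which starting point is it counted? How does the number move when the same structures are evaluated at other levels or in a continuum solvent?

A convention comes before any energy: the level is ωB97M-V/def2-TZVP//B3LYP-D3(BJ)/def2-SVP in the gas phase and the energies are given in electronic energy, unless something else is named; a barrier is counted from the separated molecules. Under that convention the computed result is a barrier of 18.4 kcal/mol in electronic energy above the separated molecules at ωB97M-V/def2-TZVP//B3LYP-D3(BJ)/def2-SVP in the gas phase.

Now the starting point of the count. The two partners can form a complex on the way to the saddle point, and taking that complex as the zero the calculation finds a barrier of 24.2 kcal/mol in electronic energy above the complex of the two partners at ωB97M-V/def2-TZVP//B3LYP-D3(BJ)/def2-SVP in the gas phase. How far apart do the two zeros lie at the level of the geometries? There, counted from the complex of the two partners the barrier in electronic energy at B3LYP-D3(BJ)/def2-SVP in the gas phase is 8.2 kcal/mol higher than counted from the separated molecules. Keep basis-set superposition in mind: with a double-zeta basis, partners that sit close use each other's basis functions, so the complex and the saddle point both come out a few kcal/mol too low relative to the separated molecules.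

Next the level of theory, with the geometries held fixed: keeping the structures of the saddle point and of the minima on both sides as B3LYP-D3(BJ)/def2-SVP gave them, the barrier in electronic energy above the separated molecules in the gas phase is 14.1 kcal/mol at B3LYP-D3(BJ)/def2-SVP, 23.7 kcal/mol at B3LYP/6-31G(d), 14.0 kcal/mol at PBE0-D3(BJ)/def2-TZVP, 21.3 kcal/mol at ωB97X-D/def2-TZVP and 18.4 kcal/mol at ωB97M-V/def2-TZVP. Each entry can be set against the geometry's own level. For the first alternative, going from B3LYP-D3(BJ)/def2-SVP to B3LYP/6-31G(d)//B3LYP-D3(BJ)/def2-SVP, in electronic energy in the gas phase, raises the barrier, counted from the separated molecules, by 9.6 kcal/mol. For the second, going from B3LYP-D3(BJ)/def2-SVP to PBE0-D3(BJ)/def2-TZVP//B3LYP-D3(BJ)/def2-SVP, in electronic energy in the gas phase, moves the barrier, counted from the separated molecules, by 0.1 kcal/mol, which counts as about the same. For the third, going from B3LYP-D3(BJ)/def2-SVP to ωB97X-D/def2-TZVP//B3LYP-D3(BJ)/def2-SVP, in electronic energy in the gas phase, raises the barrier, counted from the separated molecules, by 7.2 kcal/mol.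

Finally the medium, with two continuum models for each of two solvents. With the first model of toluene, going from the gas phase to a conductor-like polarizable continuum model of toluene at B3LYP-D3(BJ)/def2-SVP, in electronic energy, moves the barrier, counted from the separated molecules, by 0.6 kcal/mol, which counts as about the same. With the other model, going from the gas phase to the SMD (solvation model based on density) continuum model of toluene at B3LYP-D3(BJ)/def2-SVP, in electronic energy, moves the barrier, counted from the separated molecules, by 0.5 kcal/mol, which counts as about the same. Turning to acetonitrile, going from the gas phase to a conductor-like polarizable continuum model of acetonitrile at B3LYP-D3(BJ)/def2-SVP, in electronic energy, lowers the barrier, counted from the separated molecules, by 1.2 kcal/mol. As the closing entry, going from the gas phase to the SMD (solvation model based on density) continuum model of acetonitrile at B3LYP-D3(BJ)/def2-SVP, in electronic energy, lowers the barrier, counted from the separated molecules, by 1.6 kcal/mol.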